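`C[c:3]1[n:6][n:8][n:2](-c2ccc(C(F)F)cc2)[n:7]1`

The five-membered ring of the reactant holds one carbon and four nitrogens, and two groups sit on it: a methyl group on C3 and, on N2, a phenyl ring with a difluoromethyl group at its para position. N2 has N7 and N8 as ring neighbours; C3 has N6 and N7. Neither group stands on N6 or N8, the two atoms that end up in the small molecule. Written out, the step is `C[c:3]1[n:6][n:8][n:2](-c2ccc(C(F)F)cc2)[n:7]1>>C[C:3]#[N+:7][N-:2]c1ccc(C(F)F)cc1.[N:6]#[N:8]`. As drawn, from left to right, this step is a loss of dinitrogen from a 2,5-disubstituted tetrazole to a nitrile imine. Two bonds break, C3-N6 and N2-N8, and the ring opens at both. N6 and N8 leave as dinitrogen, drawn with a triple bond between them. The remaining chain runs from the methyl group through C3 and N7 to N2, with a triple bond drawn between C3 and N7, a formal positive charge on N7 and a formal negative charge on N2, which still carries the aryl group.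

The saddle point of this step and the minima on both sides were optimised at B3LYP-D3(BJ)/def2-SVP, and each of the other levels named below is a single point on those geometries. How high is the barrier at that saddle point, and how far does the number differ from one level to another? What does each level give for the energy between the two ends of the path? What follows is electronic energy at B3LYP-D3(BJ)/def2-SVP in the gas phase wherever nothing else is named, with each barrier counted from the minimum at the reactant end of the path.

Take the shifts before the barriers. Two of the single-point levels carry the same basis set as the geometry's level, and they come first. Set against B3LYP-D3(BJ)/def2-SVP, PBE0-D3(BJ)/def2-SVP//B3LYP-D3(BJ)/def2-SVP raises the barrier, counted from the minimum at the reactant end of the path, by 8.4 kcal/mol, both in electronic energy in the gas phase. Next comes the other level with that basis set. Set against B3LYP-D3(BJ)/def2-SVP, ωB97X-D/def2-SVP//B3LYP-D3(BJ)/def2-SVP raises the barrier, counted from the minimum at the reactant end of the path, by 10.7 kcal/mol, both in electronic energy in the gas phase. The remaining level differs in its basis set as well. Set against B3LYP-D3(BJ)/def2-SVP, ωB97M-V/def2-TZVP//B3LYP-D3(BJ)/def2-SVP raises the barrier, counted from the minimum at the reactant end of the path, by 7.6 kcal/mol, both in electronic energy in the gas phase.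

Now the barriers themselves, in the same order, beginning from the level of the geometry. The calculation gives a barrier in electronic energy above the minimum at the reactant end of the path at B3LYP-D3(BJ)/def2-SVP in the gas phase that comes to 38.1 kcal/mol. Next comes a barrier in electronic energy above the minimum at the reactant end of the path at PBE0-D3(BJ)/def2-SVP//B3LYP-D3(BJ)/def2-SVP in the gas phase that comes to 46.5 kcal/mol. After it stands a barrier in electronic energy above the minimum at the reactant end of the path at ωB97X-D/def2-SVP//B3LYP-D3(BJ)/def2-SVP in the gas phase that comes to 48.8 kcal/mol. Last comes a barrier in electronic energy above the minimum at the reactant end of the path at ωB97M-V/def2-TZVP//B3LYP-D3(BJ)/def2-SVP in the gas phase that comes to 45.8 kcal/mol.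

Now the reaction energies, in that order of levels. The step has, in the calculation, a reaction energy of 17.1 kcal/mol in electronic energy between the minima at the two ends of the path at B3LYP-D3(BJ)/def2-SVP in the gas phase. Next comes a reaction energy of 27.1 kcal/mol in electronic energy between the minima at the two ends of the path at PBE0-D3(BJ)/def2-SVP//B3LYP-D3(BJ)/def2-SVP in the gas phase. After it stands a reaction energy of 24.4 kcal/mol in electronic energy between the minima at the two ends of the path at ωB97X-D/def2-SVP//B3LYP-D3(BJ)/def2-SVP in the gas phase. Last comes a reaction energy of 18.9 kcal/mol in electronic energy between the minima at the two ends of the path at ωB97M-V/def2-TZVP//B3LYP-D3(BJ)/def2-SVP in the gas phase.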